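Shown `CCC[N@H+:7](Cc1cc2cc(S(N)(=O)=O)oc2s1)[C@@:11](C)(Oc1ccccc1)[O-:8].c1ccc[c:5]([nH:1]1)=[O:6]>>c1c(O[C@@:11](C)([OH:8])[N:7](CCC)Cc2sc3c(c2)cc(o3)S(N)(=O)=O)cccc1.[n:1]1[c:5](cccc1)[OH:6]`, the forecaster thought of the pyridone as a two-point shuttle. The drawing shows a proton relay via 2-pyridone that turns a zwitterionic tetrahedral adduct into the neutral form.

The structures can be read in some detail. In the substrate, the tetrahedral carbon C11 carries a methyl group, a phenoxy oxygen, the negatively charged O8 and the positively charged N7. N7 in turn bears H7, a propyl group and a methylene group. That methylene links it to a fused pair of five-membered rings, one holding sulfur and the other oxygen, and the oxygen ring bears the sulfonamide group. The pyridone is a six-membered ring in which N1 bears H1 and the neighbouring C5 bears the carbonyl oxygen O6. Two bonds form, O8-H1 and H7-O6, and two break, N7-H7 and N1-H1. On the right of the arrow, the adduct is neutral, with a hydroxyl group at O8, and the ring carries the former H7 on O6.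

The forecaster pictured N1 handing H1 to O8 while O6 took H7 from N7. In the gas phase, the separated charges on N7 and O8 should leave the reactant very unstable. The forecaster thought that the two oxygens on C11 would make the proton on N7 unusually acidic. The barrier should be mostly the cost of reorganising the two partners and compressing the heavy atoms.

The forecaster reasoned that the two transfers would be concerted and that they would be clearly asynchronous. It argued that O8 would supply the driving force. The transfer of H1 should then be the more advanced of the two, with N1-H1 clearly stretched at the transition state. The forecaster assumed that O6 would become strongly basic only once the pyridone had lost H1. H7-O6 should then be a partly formed contact at the saddle point.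

Now the calculation. The origin of the geometries and energies is OrbMol v2 (a neural network potential). Barriers start from the path's first minimum, in gas-phase electronic energy; at the start of the path the molecules lie together as one complex.

The step carries a 5.1 kcal/mol barrier. The blind guess of 2.5 kcal/mol for the barrier proved 2.6 kcal/mol too low. The barrier counts from a single arrangement and conformer of the partners, and a lower one is not ruled out.

Next comes the geometry of the saddle point, with the four bonds to the two protons and some of the bonds among the heavy atoms. For H7 at N7, the optimised structures have N7-H7 at 1.04 Å at the reactant end of the path and N7-H7 measuring 1.10 Å in the transition structure. For H1 at O8, they have O8-H1 of length 0.99 Å at the end of the path and O8-H1 measuring 1.15 Å at the saddle point. The Wiberg bond orders were taken from GFN2-xTB. On that measure, the computation shows N7-H7 with a bond order of 0.70 at the transition state and O8-H1 with a bond order of 0.52. Among the heavy atoms, it has C11-O8 with a bond order of 1.13, N7-C11 with a bond order of 0.80 and O6-C5 with a bond order of 1.37.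

Two bonds remain, both at the pyridone. The ring nitrogen shows N1-H1 with a bond order of 0.35. Its geometry gives an N1-H1 length of 1.04 Å at the path's start and N1-H1 measuring 1.36 Å at the saddle point. The forecast of 1.25 Å for N1-H1 was 0.11 Å too short.

The carbonyl oxygen O6 shows H7-O6 with a bond order of 0.18. The optimised structures give an H7-O6 length of 0.99 Å at the path's end and H7-O6 measuring 1.50 Å at the transition state. The forecast of 1.45 Å for H7-O6 proved 0.05 Å too short. The potential approximates ωB97M-V in def2-TZVPD. A correction fitted to DFT on related steps lowered the energy of the saddle point by three tenths of a kcal/mol. Electronic energies contain no zero-point energy, while a hydrogen moves in this step.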